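`CC(=O)c1ccc(/[CH:5]=[CH:4]/[CH2:8][N:6]=[N+:2]=[N-:7])cc1`

A: Start with the groups on the reacting carbons. C5 carries a benzene ring with an acetyl group in the para position, and it is double-bonded to C4. C8 is a methylene on C4, and it holds the azide through N6. The chain runs N6, N2, N7, and N7 is its terminal atom.

B: Then write out the step.

A: It runs `CC(=O)c1ccc(/[CH:5]=[CH:4]/[CH2:8][N:6]=[N+:2]=[N-:7])cc1>>CC(=O)c1ccc([C@H:5]([CH:4]=[CH2:8])[N:7]=[N+:2]=[N-:6])cc1`.

B: I read it like this: N7-C5 forms, N6-C8 breaks, C4-C5 drops to a single bond and C8-C4 rises to a double bond. The azide ends up on C5, which now carries the ring, a hydrogen and a vinyl group.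

A: The step drawn here, read from left to right, is a [3,3]-sigmatropic shift of an allylic azide (Winstein rearrangement).

B: Three things are open. How high is the barrier, from which point is it counted, and what happens to it when the energy method changes on the same structures?

A: We need a convention for that: barriers are counted from the reactant at its lowest located minimum; unless something else is named they are given in electronic energy, in the gas phase, at ωB97M-V/def2-TZVP//B3LYP-D3(BJ)/def2-SVP. For this saddle point, the calculation finds a barrier in electronic energy above the reactant at its lowest located minimum at ωB97M-V/def2-TZVP//B3LYP-D3(BJ)/def2-SVP in the gas phase that comes to 28.2 kcal/mol.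

B: The reactant is a single molecule. What about the minimum at the reactant end of the path?

A: That minimum is a starting point of its own, and the count from it gives a barrier in electronic energy above the minimum at the reactant end of the path at ωB97M-V/def2-TZVP//B3LYP-D3(BJ)/def2-SVP in the gas phase that comes to 28.2 kcal/mol.

B: Now the other methods, side by side.

A: On the geometries optimised at B3LYP-D3(BJ)/def2-SVP, the saddle point's and those of the minima on both sides, the barrier in electronic energy above the reactant at its lowest located minimum in the gas phase comes to 25.7 kcal/mol at B3LYP-D3(BJ)/def2-SVP, 22.9 kcal/mol at B3LYP-D3(BJ)/6-31G(d), 28.9 kcal/mol at M06-2X/6-31G(d), 32.4 kcal/mol at ωB97X-D/def2-SVP and 28.2 kcal/mol at ωB97M-V/def2-TZVP.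

B: And each one set against the method used for the geometries?

A: In electronic energy in the gas phase, the change from B3LYP-D3(BJ)/def2-SVP to B3LYP-D3(BJ)/6-31G(d)//B3LYP-D3(BJ)/def2-SVP lowers the barrier, counted from the reactant at its lowest located minimum, by 2.8 kcal/mol. Next, in electronic energy in the gas phase, the change from B3LYP-D3(BJ)/def2-SVP to M06-2X/6-31G(d)//B3LYP-D3(BJ)/def2-SVP raises the barrier, counted from the reactant at its lowest located minimum, by 3.2 kcal/mol. Then, in electronic energy in the gas phase, the change from B3LYP-D3(BJ)/def2-SVP to ωB97X-D/def2-SVP//B3LYP-D3(BJ)/def2-SVP raises the barrier, counted from the reactant at its lowest located minimum, by 6.7 kcal/mol.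

B: Where does the step lead?

A: The step has a reaction energy of 2.5 kcal/mol in electronic energy between the minima at the two ends of the path at ωB97M-V/def2-TZVP//B3LYP-D3(BJ)/def2-SVP in the gas phase. The path also shows a reaction energy of 4.4 kcal/mol in electronic energy between the minima at the two ends of the path at B3LYP-D3(BJ)/def2-SVP in the gas phase.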